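`C[c:2]1[n:10][n:5][cH:9][n:7][n:11]1.CN(C)C(=O)[C:1]#[CH:3]`

Student: When this ring and this alkyne combine into one molecule, which atoms bond to which, and what does the step's reaction energy come to?

Tutor: Look first at the groups on the reacting atoms as drawn: a methyl group on C2, a hydrogen on C9, the dimethylamide group on C1 and a hydrogen on C3, in `C[c:2]1[n:10][n:5][cH:9][n:7][n:11]1.CN(C)C(=O)[C:1]#[CH:3]>>CN(C)C(=O)[C:1]1=[CH:3][C@H:9]2[N:5]=[N:10][C@:2]1(C)[N:11]=[N:7]2`. As drawn, from left to right, this step is a Diels-Alder reaction of an azine with an alkyne.

The ring molecule is a six-membered ring of four nitrogens and two carbons, and its two carbons are separated on each side by a pair of bonded nitrogens. The other molecule is an alkyne with a terminal triple bond, C1-C3. The product side holds one molecule, a bicycle with C2 and C9 as its two bridgeheads, linked by three two-atom bridges: C1-C3, N10-N5 and N11-N7.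

Two bonds form. The new bond C2-C1 joins the carbon with the methyl group to the carbon with the dimethylamide group, and the new bond C9-C3 joins the two carbons that bear hydrogen. No bond breaks as drawn. C1-C3 is a double bond on the product side. N10-N5 and N11-N7 each rise to a double bond, and C2-N10, C2-N11, N5-C9 and N7-C9 each drop to a single bond.

In this class two molecules become one; each reaction energy is the difference between the separate, relaxed molecules of the two sides: what the product side has, less what the reactant side has; the geometries, the harmonic frequencies and the energies all come from one level, B3LYP-D3(BJ)/def2-SVP in the gas phase; 298.15 K, every species an ideal gas at 1 atm; the entropy term means minus the temperature times the entropy of the product side less that of the reactant side, so lost entropy shows as a plus. A correction of +18.1 kcal/mol leads from this step's reaction energy of -41.5 kcal/mol in electronic energy to -23.4 kcal/mol in free energy. Two molecules end as one, so free motion has turned into vibration: the entropy term alone comes to +15.8 kcal/mol; beside the entropy term stands +2.3 kcal/mol of zero-point energy and thermal enthalpy. For the 30,148 computed steps of whatever class in which two molecules become one, the largest with 28 non-hydrogen atoms, the median correction is +18.1 kcal/mol, four in five from +16.0 kcal/mol to +19.8 kcal/mol; for a step whose class is not counted, that gives the rule by the count of molecules: electronic reaction energy plus 18.1 kcal/mol, margin 2.1 kcal/mol. That margin comes from the classes counted, most of them cycloadditions, and does not hold for every class: many steps that join two molecules add only about 15 kcal/mol. Narrowed to this class (182 counted steps) the median correction is +17.7 kcal/mol and four in five fall between +15.7 kcal/mol and +19.3 kcal/mol; the step told here stands inside that range. The class's rule gives a further step's reaction energy in free energy as its electronic reaction energy plus 17.7 kcal/mol, and its margin is 2.0 kcal/mol, and at least four in five of the counted corrections lie that near the median; both margins are on the correction between the two kinds of energy, neither on the level's own error. For this step the estimate by the count of molecules, -23.4 kcal/mol, meets the computed value to the tenth. By the class's median, -41.5 kcal/mol plus 17.7 kcal/mol, the estimate for this step is -23.8 kcal/mol: a gap of 0.4 kcal/mol to the computed -23.4 kcal/mol, inside the class's margin of 2.0 kcal/mol; the nearer estimate is the one by the count of molecules.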